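`CO[C:1]([CH:6]=[CH2:2])=[CH2:5].FC[CH:9]=[O:7]`

Two new bonds have to be made, C5-C9 and C2-O7, and I read them off `CO[C:1]([CH:6]=[CH2:2])=[CH2:5].FC[CH:9]=[O:7]>>CO[C:1]1=[CH:6][CH2:2][O:7][C@H:9](CF)[CH2:5]1`. The step drawn here, read from left to right, is a hetero-Diels-Alder reaction of a diene with a heterodienophile.

Now the rest of the drawing. C1 carries the methoxy group and is bonded to C5 and C6. C9 carries the fluoromethyl group. C1-C6 rises to a double bond. C5-C1 drops to a single bond. C6-C2 drops to a single bond as well. C9-O7 also drops to a single bond. That is my list of changes, and I commit to it.

Next I fix the setting. The saddle point and the minima on both sides were optimised at B3LYP-D3(BJ)/def2-SVP in gas phase, and every other level is a single point on those geometries. At the saddle point the reacting atoms form a ring of six atoms, and the transition state is endo.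

I have three questions. How high is the barrier at the geometry's own level? What does each other level give? How far does each of those stand from the geometry's own level?

What follows is electronic energy at B3LYP-D3(BJ)/def2-SVP in the gas phase, with each barrier counted from the separated molecules, wherever nothing else is named. I start with a barrier that comes to 11.3 kcal/mol above the separated molecules, in electronic energy at B3LYP-D3(BJ)/def2-SVP in the gas phase. Now I hold the structures and take the levels in turn, one basis set after another, then one functional after another. My opening entry is a barrier that comes to 10.2 kcal/mol above the separated molecules, in electronic energy at B3LYP-D3(BJ)/6-31G(d)//B3LYP-D3(BJ)/def2-SVP in the gas phase. Then I write down a barrier that comes to 16.3 kcal/mol above the separated molecules, in electronic energy at B3LYP-D3(BJ)/def2-TZVP//B3LYP-D3(BJ)/def2-SVP in the gas phase. A new functional name comes next, and I note a barrier that comes to 13.9 kcal/mol above the separated molecules, in electronic energy at M06-2X/6-31G(d)//B3LYP-D3(BJ)/def2-SVP in the gas phase. My closing entry is a barrier that comes to 14.5 kcal/mol above the separated molecules, in electronic energy at ωB97X-D/def2-SVP//B3LYP-D3(BJ)/def2-SVP in the gas phase.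

What about the far end of the path? I take the reaction energies in the same order. I begin with a -30.8 kcal/mol reaction energy between the separate, relaxed molecules of the two sides, in electronic energy at B3LYP-D3(BJ)/def2-SVP in the gas phase. Beside it I put a -31.0 kcal/mol reaction energy between the separate, relaxed molecules of the two sides, in electronic energy at B3LYP-D3(BJ)/6-31G(d)//B3LYP-D3(BJ)/def2-SVP in the gas phase. Then I write down a -23.5 kcal/mol reaction energy between the separate, relaxed molecules of the two sides, in electronic energy at B3LYP-D3(BJ)/def2-TZVP//B3LYP-D3(BJ)/def2-SVP in the gas phase. The next line holds a -37.3 kcal/mol reaction energy between the separate, relaxed molecules of the two sides, in electronic energy at M06-2X/6-31G(d)//B3LYP-D3(BJ)/def2-SVP in the gas phase. I finish this list with a -36.0 kcal/mol reaction energy between the separate, relaxed molecules of the two sides, in electronic energy at ωB97X-D/def2-SVP//B3LYP-D3(BJ)/def2-SVP in the gas phase.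

Now I return to the barrier and set each level against the geometry's own, in the same order as before. For my opening entry, in electronic energy in the gas phase, the change from B3LYP-D3(BJ)/def2-SVP to B3LYP-D3(BJ)/6-31G(d)//B3LYP-D3(BJ)/def2-SVP lowers the barrier, counted from the separated molecules, by 1.1 kcal/mol. For the second entry, in electronic energy in the gas phase, the change from B3LYP-D3(BJ)/def2-SVP to B3LYP-D3(BJ)/def2-TZVP//B3LYP-D3(BJ)/def2-SVP raises the barrier, counted from the separated molecules, by 5.0 kcal/mol. For the third entry, in electronic energy in the gas phase, the change from B3LYP-D3(BJ)/def2-SVP to M06-2X/6-31G(d)//B3LYP-D3(BJ)/def2-SVP raises the barrier, counted from the separated molecules, by 2.6 kcal/mol. For the fourth entry, in electronic energy in the gas phase, the change from B3LYP-D3(BJ)/def2-SVP to ωB97X-D/def2-SVP//B3LYP-D3(BJ)/def2-SVP raises the barrier, counted from the separated molecules, by 3.2 kcal/mol.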